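Let us put the reaction on the board: `FC(F)(F)c1cccc([N:2]=[N+:6]=[N-:4])c1.CO[C:9]#[CH:5]>>CO[c:9]1[n:2](-c2cccc(C(F)(F)F)c2)[n:6][n:4][cH:5]1`. On the alkyne `[CH:5]#[C:9]OC`, C9 carries the methoxy group and C5 carries a hydrogen. On the azide, N2 carries the aryl ring, N6 stands in the middle and N4 is the free end. We join N2 to C9 and N4 to C5. Two new bonds form and a ring of five atoms closes, with the aryl ring on N2 and the methoxy group on the neighbouring C9.

The alkyne stays the same across the series. What we vary sits on the aryl ring, on no atom that gets a new bond. Two members carry their group meta to the ring carbon bearing N2: `[N-]=[N+]=Nc1cccc(C(F)(F)F)c1`, the 3-(trifluoromethyl)phenyl member, and `COc1cccc(N=[N+]=[N-])c1`, the 3-methoxyphenyl member. Two carry it para to that carbon: `COc1ccc(N=[N+]=[N-])cc1`, the 4-methoxyphenyl member, and `CSc1ccc(N=[N+]=[N-])cc1`, the 4-(methylthio)phenyl member. The methoxy group appears in both pairs, and in the para pair oxygen and sulfur stand at the same position.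

What might a ring group do to the barrier, going by the structures alone? The forecaster reasoned that the alkyne would donate into the empty orbital of the azide. It reasoned that a group making the azide a better acceptor should bring the barrier down, and that a group feeding density into the azide should push it up. The forecaster expected the trifluoromethyl group to pull density out of the azide and give the lowest barrier. The forecaster judged that the 4-methoxyphenyl member would stand highest, its lone pair conjugating directly into the position bearing the azide. The forecaster thought that sulfur would overlap less well with the ring carbon, and that the 4-(methylthio)phenyl member would fall just below the 4-methoxyphenyl member. The forecaster expected that the meta methoxy group could not conjugate into the azide position and would withdraw mildly through the bonds. That member should then sit a little above the 3-(trifluoromethyl)phenyl member and below the two para members.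

Now we want numbers, and we agree on the convention first. The setting, unless another is named: electronic energy, ωB97M-V/def2-TZVP//B3LYP-D3(BJ)/def2-SVP, the gas phase, with a barrier measured from the separated molecules.

On the barriers, the blind forecast that the barriers would rise in the order the 3-(trifluoromethyl)phenyl member, the 3-methoxyphenyl member, the 4-(methylthio)phenyl member and the 4-methoxyphenyl member stays open: the calculation does not settle it: in rising order of the barrier in electronic energy above the separated molecules at ωB97M-V/def2-TZVP//B3LYP-D3(BJ)/def2-SVP in the gas phase: the 3-(trifluoromethyl)phenyl member, 17.8 kcal/mol, and the 4-(methylthio)phenyl member, 18.3 kcal/mol, and the 4-methoxyphenyl member, 18.3 kcal/mol, and the 3-methoxyphenyl member, 18.5 kcal/mol, about the same. Across the series we write down a range of 0.7 kcal/mol between the lowest and the highest value of the barrier in electronic energy above the separated molecules at ωB97M-V/def2-TZVP//B3LYP-D3(BJ)/def2-SVP in the gas phase in the series. Beside it goes a range of 1.3 kcal/mol between the lowest and the highest value of the barrier in electronic energy above the separated molecules at B3LYP-D3(BJ)/def2-SVP in the gas phase in the series.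

Now the reaction energies. In rising order of the reaction energy in electronic energy between the separate, relaxed molecules of the two sides at ωB97M-V/def2-TZVP//B3LYP-D3(BJ)/def2-SVP in the gas phase: the 4-methoxyphenyl member, -78.5 kcal/mol, and the 4-(methylthio)phenyl member, -78.1 kcal/mol, and the 3-(trifluoromethyl)phenyl member, -77.9 kcal/mol, and the 3-methoxyphenyl member, -77.7 kcal/mol, about the same.

How evenly do the two new bonds come in? By bond order is meant the Wiberg bond order in the IAO basis, by charge the IAO charge, at B3LYP-D3(BJ)/def2-SVP. The meta pair comes out with a synchronicity of 0.96 at the transition state of the 3-(trifluoromethyl)phenyl member and a synchronicity of 0.98 at the transition state of the 3-methoxyphenyl member. The para pair comes out with a synchronicity of 0.98 at the transition state of the 4-(methylthio)phenyl member and a synchronicity of 0.99 at the transition state of the 4-methoxyphenyl member. Bond by bond, at the transition state of the 3-(trifluoromethyl)phenyl member, N4-C5 and N2-C9 are about equally far along. At the transition state of the 4-methoxyphenyl member, N4-C5 and N2-C9 are about equally far along.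

And how far along the path does the saddle point sit? The transition state is early in all four members. On average the two forming bonds stand at 21% of their change in bond order at the transition state of the 3-(trifluoromethyl)phenyl member. On average the two forming bonds stand at 21% of their change in bond order at the transition state of the 4-methoxyphenyl member.

What about the charge on the free end of the azide at the saddle point? For the meta pair we find -0.12 e on N4 at the transition state of the 3-(trifluoromethyl)phenyl member and -0.13 e on N4 at the transition state of the 3-methoxyphenyl member. For the para pair we find -0.13 e on N4 at the transition state of the 4-(methylthio)phenyl member and -0.14 e on N4 at the transition state of the 4-methoxyphenyl member.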